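Take the bonds that have to be made and broken in `C[C:8]#[CH:3].c1coc(O[BH:9]Oc2ccco2)c1>>C[C:8](=[CH2:3])[B:9](Oc1ccco1)Oc1ccco1`. You read them off the labels: C8-B9 forms, C3-H9 forms and B9-H9 breaks. C8-C3 is drawn as a triple bond on the left and as a double bond on the right. Where does each atom end up? Boron starts out with H9 and two furan rings, each bound through an oxygen atom. On the right, boron sits on C8, the carbon that carries the methyl group, and the former H9 sits on C3, the terminal carbon. So the hydrogen passes from boron to carbon, and boron keeps both of its oxygen groups. The step drawn here, read from left to right, is a hydroboration of an alkyne by a free monomeric borane, boron and hydrogen adding to one side over four centres.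

What do you want to know about this step? How high is the barrier, and how far does that number differ from one level to the next? The saddle point and the minima on both sides were optimised at B3LYP-D3(BJ)/def2-SVP. Every other level you meet today is a single point on those same structures. For what comes now, unless the sentence names something else, read every energy as electronic energy at B3LYP-D3(BJ)/def2-SVP in the gas phase and every barrier as measured from the separated molecules.

So what does the geometry's own level say? The saddle point carries a barrier that comes to 20.5 kcal/mol in electronic energy above the separated molecules at B3LYP-D3(BJ)/def2-SVP in the gas phase. And the two ends of the path? The calculation finds a reaction energy of -50.3 kcal/mol in electronic energy between the separate, relaxed molecules of the two sides at B3LYP-D3(BJ)/def2-SVP in the gas phase.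

Now keep the functional and turn to a second basis set. Which barrier comes out on the structures you already have? You get a barrier that comes to 21.9 kcal/mol in electronic energy above the separated molecules at B3LYP-D3(BJ)/6-31G(d)//B3LYP-D3(BJ)/def2-SVP in the gas phase. In electronic energy in the gas phase, the change from B3LYP-D3(BJ)/def2-SVP to B3LYP-D3(BJ)/6-31G(d)//B3LYP-D3(BJ)/def2-SVP raises the barrier, counted from the separated molecules, by 1.4 kcal/mol. For the two ends of the path, you get a reaction energy of -50.6 kcal/mol in electronic energy between the separate, relaxed molecules of the two sides at B3LYP-D3(BJ)/6-31G(d)//B3LYP-D3(BJ)/def2-SVP in the gas phase.

The third level changes both the functional and the basis set. What does that single point give you? The saddle point now carries a barrier that comes to 22.5 kcal/mol in electronic energy above the separated molecules at M06-2X/6-311+G(d,p)//B3LYP-D3(BJ)/def2-SVP in the gas phase. In electronic energy in the gas phase, the change from B3LYP-D3(BJ)/def2-SVP to M06-2X/6-311+G(d,p)//B3LYP-D3(BJ)/def2-SVP raises the barrier, counted from the separated molecules, by 2.0 kcal/mol. The two ends of the path come out with a reaction energy of -45.4 kcal/mol in electronic energy between the separate, relaxed molecules of the two sides at M06-2X/6-311+G(d,p)//B3LYP-D3(BJ)/def2-SVP in the gas phase.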